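Question: in `C[S@:3](=[N:8]S(=O)(=O)CC#N)[C:4](C)(C)[CH3:6]>>C[S:3][NH:8]S(=O)(=O)CC#N.C[C:4](C)=[CH2:6]`, which bonds have to be made and broken, and what stands at the reacting atoms on each side?

The step drawn here, read from left to right, is a syn elimination of a sulfilimine over five centres, the nitrogen taking the beta hydrogen, giving an alkene and a sulfenamide.

One bond has to be made, H6-N8, and two have to be broken, H6-C6 and C4-S3. The left side is the single molecule `C[S@:3](=[N:8]S(=O)(=O)CC#N)[C:4](C)(C)[CH3:6]`, a sulfilimine. S3 is drawn as a stereocentre, and the tert-butyl group is attached to it through C4. N8 is doubly bonded to sulfur in this drawing and bears a sulfonyl group, which in turn carries a cyanomethyl group. C4 is a quaternary carbon, and C6 is one of the three equivalent methyl carbons attached to it. H6 is one of the three hydrogens on C6.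

The right side holds two molecules. The first is the sulfenamide `C[S:3][NH:8]S(=O)(=O)CC#N`, in which the former H6 now stands on N8 and the sulfur-nitrogen link is drawn as a single bond. Its sulfur atom is drawn with no stereocentre. The second is the alkene `[CH2:6]=[C:4](C)C`, the whole former tert-butyl group less H6. In this molecule C6-C4 rises to a double bond, and C6 is a methylene end.

Both reaction energies are differences between the separate, relaxed molecules of the two sides, product side less reactant side; a single level serves throughout, B3LYP-D3(BJ)/def2-SVP in the gas phase, for geometries and harmonic frequencies too; the class is one in which one molecule becomes two; free energies are for ideal gases at 298.15 K, each species at 1 atm; the entropy term of a correction is minus that temperature times the change of entropy, so a loss of entropy gives it a plus sign. The correction of this step is -16.3 kcal/mol: its reaction energy is 4.9 kcal/mol in electronic energy and -11.4 kcal/mol in free energy. The entropy term alone comes to -14.3 kcal/mol: two molecules move and turn freely where one did, and what was vibration is now free motion; the rest of the correction, -2.0 kcal/mol, is zero-point energy and thermal enthalpy. Across all classes, over 8,900 computed steps in which one molecule becomes two (none larger than 27 non-hydrogen atoms), the middle one of the corrections is -15.2 kcal/mol; four in five stay between -17.1 kcal/mol and -13.4 kcal/mol; for a similar step of a class not counted here the rule by the count of molecules says: take 15.2 kcal/mol off its electronic reaction energy; margin 1.9 kcal/mol. The margin is too narrow for some kinds of splitting, though, which take off about 18 kcal/mol. In this one class 95 steps are counted: median correction -13.7 kcal/mol, four fifths of them between -15.0 kcal/mol and -13.3 kcal/mol; this step lies under that range. With the class known, take 13.7 kcal/mol off a further step's electronic reaction energy to get the one in free energy, with a margin of 1.3 kcal/mol (how far that range reaches from its median: at least four in five of the counted steps stay within that margin); it is the correction's spread that the margin measures: how accurate the reaction energy is at this level is another matter. This step by the count of molecules: -10.3 kcal/mol, against -11.4 kcal/mol from the calculation, a gap of 1.1 kcal/mol, inside the count's margin of 1.9 kcal/mol. By the class's median, 4.9 kcal/mol less 13.7 kcal/mol, the estimate for this step is -8.8 kcal/mol: a gap of 2.6 kcal/mol to the computed -11.4 kcal/mol, outside the class's margin of 1.3 kcal/mol; of the two the rule by the count of molecules lands nearer.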